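What can be read off the drawing before any number is asked for? The reactant `C[C@:4](c1ccccn1)([CH2:9][CH:1]=[CH2:5])[CH:8]=[CH2:3]` has one carbon, C4, with four carbon neighbours: a methyl group, a pyridyl ring, the methylene C9 and the vinyl carbon C8. From C9 the chain runs on to C1 and the terminal methylene C5. From C8 it runs to the other terminal methylene, C3. So six carbons stand in a row, with a double bond at each end and the C9-C4 single bond in the middle.

The product `C/[C:4](c1ccccn1)=[CH:8]\[CH2:3][CH2:5][CH:1]=[CH2:9]` tells what must happen. C5-C3 forms between the two chain ends. C9-C4 breaks. C1-C9 rises to a double bond and C4-C8 rises to a double bond. C5-C1 drops to a single bond and C8-C3 drops to a single bond. In the product the pyridyl ring sits on a carbon of the C4-C8 double bond. At the transition state the reacting atoms form a ring of six atoms, and its shape is a boat.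

What would one say from this alone? The forecaster reasoned that the boat shape should cost energy, because the two allyl fragments eclipse each other. It thought that the conjugation of the pyridyl ring with the new double bond should give part of that cost back, and it guessed a barrier from these two opposing effects. The forecaster argued that the pyridyl group could stabilise emerging radical character at C4, so the bond at C4 should lengthen before the chain ends have closed. The forecaster pictured a single pass with no intermediate, and it expected the transition state near the middle of the path.

Before any number is accepted, its meaning has to be fixed. On the energies, barriers are counted from the minimum at the reactant end of the path; unless something else is named they are given in electronic energy, in the gas phase, at B3LYP-D3(BJ)/def2-SVP. On the bonds, by bond order is meant the Wiberg bond order in the IAO basis, by charge the IAO charge.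

Where do the two sigma bonds stand on the way up? In the calculation, 26% into the stretch of the path in which the bonds change, the electronic energy at B3LYP-D3(BJ)/def2-SVP in the gas phase stands at 30.4 kcal/mol above the minimum at the reactant end of the path; C5-C3 is 2.62 Å long (bond order 0.09), C9-C4 is 2.04 Å long (0.63).

How high is the top? The path culminates in a 35.6 kcal/mol barrier in electronic energy above the minimum at the reactant end of the path at B3LYP-D3(BJ)/def2-SVP in the gas phase. A sceptic asks for a second opinion on the same geometry, and that gives a 45.6 kcal/mol barrier in electronic energy above the minimum at the reactant end of the path at ωB97M-V/def2-TZVP//B3LYP-D3(BJ)/def2-SVP in the gas phase. As to the height, the blind forecast of 36.0 kcal/mol for the barrier in electronic energy above the minimum at the reactant end of the path at B3LYP-D3(BJ)/def2-SVP in the gas phase was 0.4 kcal/mol too high, which counts as a hit.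

Where along the bond changes does that top lie? The blind forecast that the transition state would be central holds: judged by how far the bond changes have come, the transition state is central.

Which of the two sigma bonds is the further changed there? At this point C9-C4 is further along than C5-C3 at the transition state. The same question can be put to the whole path: C9-C4 reaches half of its change at 39% of the stretch of the path in which the bonds change, and C5-C3 reaches half of its change at 63% of that stretch. On the sequence, then, the blind forecast that C9-C4 would change before C5-C3 along the path holds: along the path C5-C3 lags behind C9-C4.

Is there any stop on the way? The forecast that the path would run in one stage holds: the path runs in one stage.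

What remains to look at is the product side, where the contact between the chain ends and the gap at C4 can be checked once more: 96% into the stretch of the path in which the bonds change, the electronic energy at B3LYP-D3(BJ)/def2-SVP in the gas phase stands at 14.1 kcal/mol above the minimum at the reactant end of the path; C5-C3 is 1.75 Å long (bond order 0.88), C9-C4 is 2.70 Å long (0.02).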